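On the alkyne `c1coc([C:7]#[CH:9])c1`, C7 carries a furan ring, joined through the ring carbon next to the oxygen, and C9 carries one hydrogen. On the ylide `[CH:8]#[N+:2][CH2-:3]`, C8 carries one hydrogen and is triply bonded to N2, which bears the formal positive charge; C3 is a methylene end with the formal negative charge. The product is `c1coc([C:7]2=[CH:9][CH2:3][N:2]=[CH:8]2)c1`. The step drawn here, read from left to right, is a 1,3-dipolar cycloaddition of a nitrile ylide to an alkyne. Two new bonds appear: C8-C7 forms between the hydrogen-bearing end of the ylide and the furan-bearing alkyne carbon, and C3-C9 forms between the methylene end and the alkyne carbon that carries hydrogen. C7-C9, a triple bond in the alkyne, is a double bond in the product. The carbon-nitrogen triple bond of the ylide is a double bond in the product as well, and the product as drawn has no formal charges. The new ring has five members: C7, C9, C3, N2 and C8. The structures are the gas-phase ones throughout, and a solvent model is laid on them in single-point calculations; the zero of every barrier is the separated molecules; the level is B3LYP-D3(BJ)/def2-SVP throughout, and the kind of energy is electronic. This step's barrier is 5.0 kcal/mol in the gas phase and 6.8 kcal/mol in a conductor-like polarizable continuum model of acetonitrile, and the shift is +1.8 kcal/mol. In the class as counted, 305 steps, a median shift of +1.8 kcal/mol is found, and a span of +1.1 kcal/mol to +2.6 kcal/mol for eight of ten; this step is one of the counted; it lies within that span. With a further step of the class in view, its barrier in the gas phase plus 1.8 kcal/mol stands for the one in the conductor-like model of acetonitrile, the margin being 0.8 kcal/mol, the farthest that the span runs from its median; no error of a continuum model is in that margin, only the spread of the shift. For the step at hand, 5.0 kcal/mol plus 1.8 kcal/mol gives 6.8 kcal/mol, the very value computed in the conductor-like model of acetonitrile, to the tenth; without the 1.8 kcal/mol of the rule the gap is 1.8 kcal/mol.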